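Start with the drawing. `C/[N+:8]([CH2-:6])=[CH:3]/C` carries a methyl group on N8 and a methyl group on C3, and C6 is a bare methylene end. Its partner is the alkyne `COC(=O)OC[C:5]#[CH:9]`: C9 bears only a hydrogen, and C5 bears a methylene that holds the methoxycarbonyloxy group. The reaction as drawn is `C/[N+:8]([CH2-:6])=[CH:3]/C.COC(=O)OC[C:5]#[CH:9]>>COC(=O)OC[C:5]1=[CH:9][C@H:3](C)[N:8](C)[CH2:6]1`. C3-C9 and C6-C5 form, and a five-membered ring closes.

Now the one change. In the second member the alkyne is `c1ccc(C[C:5]#[CH:9])nc1`, and the methylene on C5 now holds a 2-pyridyl group. Where does the change sit? It sits one carbon away from C5, the atom that takes the new bond from C6. Neither group stands on a reacting atom.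

What would you guess from these structures alone? The forecaster reasoned that the barrier would depend mainly on how well the alkyne accepts electron density. It thought the oxygen of the methoxycarbonyloxy group would pull density out of the triple bond through the methylene. The forecaster expected the effect of the 2-pyridyl group to be weaker and diluted by that methylene. The forecaster concluded that the methoxycarbonyloxy member would have the lower barrier, and it guessed how wide the gap would be.

For the energies, unless the sentence names something else, read every energy as electronic energy at ωB97M-V/def2-TZVP on geometries from B3LYP-D3(BJ)/def2-SVP in the gas phase and every barrier as measured from the separated molecules. The blind forecast that the methoxycarbonyloxy member would have the lower barrier holds: the barrier in electronic energy above the separated molecules at ωB97M-V/def2-TZVP//B3LYP-D3(BJ)/def2-SVP in the gas phase for the methoxycarbonyloxy member, -1.9 kcal/mol, is lower than that for the 2-pyridyl member, 1.5 kcal/mol. As for the size of the gap, the blind forecast of 1.5 kcal/mol for the gap by which the methoxycarbonyloxy member would lie below the other, both barriers taken in electronic energy above the separated molecules at ωB97M-V/def2-TZVP//B3LYP-D3(BJ)/def2-SVP in the gas phase, came out 1.9 kcal/mol too small, which counts as a hit. Going from one member to the other, the barrier in electronic energy above the separated molecules at ωB97M-V/def2-TZVP//B3LYP-D3(BJ)/def2-SVP in the gas phase of the 2-pyridyl member lies 3.4 kcal/mol above that of the methoxycarbonyloxy member.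

Now look at the two transition states, where the reacting atoms form a ring of five atoms. For what comes next, by bond order is meant the Wiberg bond order in the IAO basis, by charge the IAO charge, at B3LYP-D3(BJ)/def2-SVP. Where do they stand on the path? The transition state is early in both members.

Which bond do you ask about first? The changed group hangs from the methylene on C5. The bond to inspect is C6-C5. C6-C5 at the transition state of the methoxycarbonyloxy member, 2.56 Å, is longer than that bond at the transition state of the 2-pyridyl member, 2.48 Å.

Now set the two forming bonds beside each other inside each member. C6-C5 at the transition state of the methoxycarbonyloxy member, 2.56 Å, is longer than C3-C9, 2.47 Å. C3-C9 at the transition state of the 2-pyridyl member, 2.48 Å, and C6-C5, 2.48 Å, are about the same, and at the transition state of the 2-pyridyl member, C6-C5 and C3-C9 are about equally far along.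

What about the rest of the reacting atoms? The two members are about the same in the C3-C9 distance, the charge on C3, the charge on C6 and the charge on C5, all at the transition state. Turn then to C9, the terminal carbon of the alkyne: the charge on C9 at the transition state of the 2-pyridyl member, -0.28 e, is more negative than that at the transition state of the methoxycarbonyloxy member, -0.25 e.

And where does the step end? The reaction energy in electronic energy between the separate, relaxed molecules of the two sides at ωB97M-V/def2-TZVP//B3LYP-D3(BJ)/def2-SVP in the gas phase for the 2-pyridyl member, -85.7 kcal/mol, is higher than that for the methoxycarbonyloxy member, -88.0 kcal/mol.

How does the C6-C5 distance at the transition state go with the barrier?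

In this pair the lower barrier in electronic energy above the separated molecules at ωB97M-V/def2-TZVP//B3LYP-D3(BJ)/def2-SVP in the gas phase goes with the longer C6-C5 distance at the transition state.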